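The forecaster thought first of the acetyl group on the diazo carbon. The step as drawn runs `CC(=O)[CH:1]=[N+:7]=[N-:5].CC(C)[C:4]#[CH:2]>>CC(=O)[C@@H:1]1[N:7]=[N:5][CH:2]=[C:4]1C(C)C`. As drawn, from left to right, this step is a 1,3-dipolar cycloaddition of a diazo compound to an alkyne. Partner A is `CC(=O)[CH:1]=[N+:7]=[N-:5]`, which bears C1, N5 and N7, and partner B is `[CH:2]#[C:4]C(C)C`, which bears C2 and C4. C1 carries the acetyl group and stands at one end of the chain C1, N7, N5. The alkyne has its hydrogen on C2 and its isopropyl group on C4. Two bonds must form, C1-C4 and N5-C2. C1-N7 drops to a single bond. The new ring has five atoms, C1, N7, N5, C2 and C4, and the product keeps a double bond between N7 and N5 and another between C2 and C4.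

To the forecaster the acetyl group should make C1 the electrophilic end of the dipole, but that is mistaken, as the carbon of a diazo compound is its nucleophilic end. In the forecaster's view, N5 should by the same token be a weaker nucleophile than in an unsubstituted diazo compound. The isopropyl group on C4 was thought to be mildly electron-releasing. The forecaster reasoned that this group would make the terminal carbon C2 the more nucleophilic end. The drawing pairs C1 with the substituted carbon and N5 with the terminal one. The forecaster concluded that the bond to C1 should run ahead of the bond to N5. At the saddle point C1-C4 should therefore be the shorter of the two forming bonds and N5-C2 the longer. The forecaster expected the step to release a great deal of energy, with two new sigma bonds and a conjugated ring. It reasoned that the transition state should then be reached early, with both forming bonds still long. The forecaster judged that an unactivated alkyne with only a mild push from the acetyl group should cost more than an activated pairing and less than a thermally forbidden process.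

Now the calculation. In the optimised saddle point the reacting atoms form a ring of five atoms, and the acetyl group is s-trans, its oxygen on the side of its bond to C1 away from the double bond C1-N7. This structure has a single imaginary frequency of 473i cm-1, and the path runs in one stage.

The new carbon-carbon bond stands at C1-C4 at 2.29 Å at the transition state, and the forecast of 2.22 Å for C1-C4 was 0.07 Å too short, which counts as a hit. The carbon-nitrogen bond stands at N5-C2 at 2.18 Å, and the forecast of 2.40 Å for N5-C2 was 0.22 Å too long. The guess that C1-C4 would be shorter than N5-C2 did not hold. For scale, the same two bonds reach C1-C4 at 1.50 Å at the product end of the path and N5-C2 at 1.42 Å.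

Charges are IAO charges and bond orders are Wiberg bond orders in the IAO basis, at B3LYP-D3(BJ)/def2-SVP. The two forming bonds carry a C1-C4 bond order of 0.29 at the transition state and an N5-C2 bond order of 0.32. Of the bonds present from the start, the saddle point has a C1-N7 bond order of 1.25, a C4-C2 bond order of 2.51 and an N7-N5 bond order of 2.27. C1-C4 has made 29% of its change in bond order, and N5-C2 has made 28% of its change in bond order. The two forming bonds have made 28% of their change in bond order on average. How far along the path does that put the saddle point? The blind forecast that the transition state would be early holds: the saddle point is early. At the transition state, C1-C4 and N5-C2 are about equally far along, and along the path C1-C4 and N5-C2 change together. C1-C4 makes up 55% of the stretching of the two forming bonds in the imaginary mode, and N5-C2 makes up 45% of the stretching of the two forming bonds in the imaginary mode.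

As for charge, partner A has given up 0.03 e of charge at the transition state, and partner B has taken up 0.03 e of charge at the transition state. On the orbital side, the gap from the HOMO of partner A to the LUMO of partner B at B3LYP-D3(BJ)/def2-SVP, 7.9 eV, is larger than the gap from the HOMO of partner B to the LUMO of partner A at B3LYP-D3(BJ)/def2-SVP, 5.1 eV.

Now the energy of the step. Energies are given in electronic energy at PBE0-D3(BJ)/def2-TZVP//B3LYP-D3(BJ)/def2-SVP in the gas phase, unless something else is named, and a barrier is counted from the separated molecules. Over the whole step the calculation has a reaction energy of -51.5 kcal/mol in electronic energy between the separate, relaxed molecules of the two sides at PBE0-D3(BJ)/def2-TZVP//B3LYP-D3(BJ)/def2-SVP in the gas phase. Getting the two partners into shape has its price. The electronic distortion energy of partner B at B3LYP-D3(BJ)/def2-SVP in the gas phase, 11.1 kcal/mol, is smaller than that of partner A, 21.7 kcal/mol. The 21.7 kcal/mol of electronic energy to distort partner A, the 11.1 kcal/mol of electronic energy to distort partner B and the electronic interaction energy of -18.3 kcal/mol between them add up to the barrier of 14.5 kcal/mol in electronic energy above the separated molecules at B3LYP-D3(BJ)/def2-SVP in the gas phase. The climb comes out as a barrier in electronic energy above the separated molecules at PBE0-D3(BJ)/def2-TZVP//B3LYP-D3(BJ)/def2-SVP in the gas phase that comes to 16.6 kcal/mol, and the blind forecast of 15.5 kcal/mol for the barrier in electronic energy above the separated molecules at PBE0-D3(BJ)/def2-TZVP//B3LYP-D3(BJ)/def2-SVP in the gas phase was 1.1 kcal/mol too low, which counts as a hit.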